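`C[S@@+:3]([CH2-:1])[CH2:6][CH2:4]c1ncco1`

The bonds to be made and broken are H4-C1, which forms, and H4-C4 and C6-S3, which break, in the reaction `C[S@@+:3]([CH2-:1])[CH2:6][CH2:4]c1ncco1>>C[S:3][CH3:1].c1coc([CH:4]=[CH2:6])n1`. As drawn, from left to right, this step is an alpha',beta elimination of a free sulfonium ylide over five centres, the ylide carbon taking the beta hydrogen, giving an alkene and a sulfide. The reactant `[CH2-:1][S@+:3](C)[CH2:6][CH2:4]c1ncco1` is an overall neutral ylide with two formal charges: S3 carries the positive charge, and C1, a methylene end bonded to S3, carries the negative one. S3 also bears a methyl group and the methylene carbon C6. C6 is joined to C4, a further methylene carbon that holds H4. C4 is attached to a five-membered oxazole ring, at the ring carbon that stands between the ring nitrogen and the ring oxygen. At the saddle point the reacting atoms C1, S3, C6, C4 and H4 form a ring of five atoms. The products are dimethyl sulfide `C[S:3][CH3:1]`, in which C1 is a methyl group on neutral S3, and the alkene `[CH2:6]=[CH:4]c1ncco1`, in which C4-C6 rises to a double bond, with one hydrogen on C4 and a terminal methylene at C6. In this class one molecule passes through the saddle point; level, geometries and harmonic frequencies: B3LYP-D3(BJ)/def2-SVP, gas phase; both barriers count from the reactant at its lowest located minimum. A barrier with zero-point energy is the electronic barrier plus the change in the energy that vibrations retain at absolute zero. This step's correction, -2.0 kcal/mol, is the barrier with zero-point energy, 2.6 kcal/mol, less the electronic barrier, 4.6 kcal/mol. 62 of this class's steps give a median correction of -2.2 kcal/mol; their middle four fifths span -2.4 kcal/mol to -1.9 kcal/mol; the step told here lies inside that range. For a further step of the class: its electronic barrier less 2.2 kcal/mol, margin 0.3 kcal/mol: enough in at least four of five counted steps. What the median correction gives here, 2.4 kcal/mol, misses the computed 2.6 kcal/mol by 0.2 kcal/mol: inside the margin.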